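The question: how high is the barrier of this step at each level of theory, when all levels use the structures of a single optimisation?

In `C/[CH:7]=[CH:9]/[CH:2]=[CH2:3].O=C[C:6]#[C:8]c1ccccc1>>C[C@@H:7]1[CH:9]=[CH:2][CH2:3][C:8](c2ccccc2)=[C:6]1C=O`, the bonds to be made are C3-C8 and C7-C6. Two bonds form, and no bond breaks outright. C3-C2 and C9-C7 each drop to a single bond, and C2-C9 rises to a double bond. C8-C6 is a triple bond in the alkyne and a double bond in the product. The product holds a new six-membered ring of C3, C2, C9, C7, C6 and C8, with the methyl group on C7, the formyl group on C6 and the phenyl group on C8. The step drawn here, read from left to right, is a Diels-Alder reaction with an alkyne as the dienophile. Turning an acyl group about its bond to the alkyne carbon can give more than one saddle point, and only one of them is given here, so its barrier is not shown to be the lowest; a check of eight reactions of amide, aldehyde, trifluoromethyl ketone and diester alkynes (b3lyp-d3bj with def2-svp, up to five starts each) found two to four, the two lowest about the same in height on six, close on two.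

The saddle point and the minima on both sides were optimised at B3LYP-D3(BJ)/def2-SVP, and every other level is a single point on those structures. At the saddle point the reacting atoms form a ring of six atoms. How high is the barrier at the geometry's own level? What does each of the other levels give? How far does each of them stand from the geometry's own level?

Unless something else is named, barriers are counted from the separated molecules and given in electronic energy, in the gas phase, at B3LYP-D3(BJ)/def2-SVP. The geometry's own level gives a barrier of 13.7 kcal/mol at B3LYP-D3(BJ)/def2-SVP in the gas phase, in electronic energy, above the separated molecules. The first single point gives a barrier of 24.3 kcal/mol at B3LYP/def2-SVP//B3LYP-D3(BJ)/def2-SVP in the gas phase, in electronic energy, above the separated molecules. Next come three levels that share one functional and differ in basis set. The first of these three gives a barrier of 17.0 kcal/mol at M06-2X/6-31G(d)//B3LYP-D3(BJ)/def2-SVP in the gas phase, in electronic energy, above the separated molecules. The second gives a barrier of 18.2 kcal/mol at M06-2X/6-311+G(d,p)//B3LYP-D3(BJ)/def2-SVP in the gas phase, in electronic energy, above the separated molecules. The third gives a barrier of 19.9 kcal/mol at M06-2X/def2-TZVP//B3LYP-D3(BJ)/def2-SVP in the gas phase, in electronic energy, above the separated molecules. One further functional remains, and for this step it gives a barrier of 17.8 kcal/mol at ωB97X-D/def2-SVP//B3LYP-D3(BJ)/def2-SVP in the gas phase, in electronic energy, above the separated molecules.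

Now the reaction energies, taken in the same order of levels. The geometry's own level gives a reaction energy of -63.6 kcal/mol at B3LYP-D3(BJ)/def2-SVP in the gas phase, in electronic energy, between the separate, relaxed molecules of the two sides. The first single point gives a reaction energy of -51.9 kcal/mol at B3LYP/def2-SVP//B3LYP-D3(BJ)/def2-SVP in the gas phase, in electronic energy, between the separate, relaxed molecules of the two sides. The three levels that differ in basis set begin with a reaction energy of -67.0 kcal/mol at M06-2X/6-31G(d)//B3LYP-D3(BJ)/def2-SVP in the gas phase, in electronic energy, between the separate, relaxed molecules of the two sides. The second of them gives a reaction energy of -62.6 kcal/mol at M06-2X/6-311+G(d,p)//B3LYP-D3(BJ)/def2-SVP in the gas phase, in electronic energy, between the separate, relaxed molecules of the two sides. The third gives a reaction energy of -60.2 kcal/mol at M06-2X/def2-TZVP//B3LYP-D3(BJ)/def2-SVP in the gas phase, in electronic energy, between the separate, relaxed molecules of the two sides. The remaining level gives a reaction energy of -70.5 kcal/mol at ωB97X-D/def2-SVP//B3LYP-D3(BJ)/def2-SVP in the gas phase, in electronic energy, between the separate, relaxed molecules of the two sides.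

That leaves the distance of each single point from the geometry's own level, for the barrier of this step. For the first single point, from B3LYP-D3(BJ)/def2-SVP to B3LYP/def2-SVP//B3LYP-D3(BJ)/def2-SVP the barrier, counted from the separated molecules, rises by 10.6 kcal/mol; both barriers are in electronic energy in the gas phase. For the first of the three basis sets, from B3LYP-D3(BJ)/def2-SVP to M06-2X/6-31G(d)//B3LYP-D3(BJ)/def2-SVP the barrier, counted from the separated molecules, rises by 3.3 kcal/mol; both barriers are in electronic energy in the gas phase. For the second, from B3LYP-D3(BJ)/def2-SVP to M06-2X/6-311+G(d,p)//B3LYP-D3(BJ)/def2-SVP the barrier, counted from the separated molecules, rises by 4.5 kcal/mol; both barriers are in electronic energy in the gas phase. For the third, from B3LYP-D3(BJ)/def2-SVP to M06-2X/def2-TZVP//B3LYP-D3(BJ)/def2-SVP the barrier, counted from the separated molecules, rises by 6.2 kcal/mol; both barriers are in electronic energy in the gas phase. For the remaining level, from B3LYP-D3(BJ)/def2-SVP to ωB97X-D/def2-SVP//B3LYP-D3(BJ)/def2-SVP the barrier, counted from the separated molecules, rises by 4.1 kcal/mol; both barriers are in electronic energy in the gas phase.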